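Bonds to make and break, labels as drawn: `CC[N+:1](=[CH2:9])[O-:7].COC(=O)[C:6](C(F)(F)F)=[O:5]>>CC[N:1]1[CH2:9][O:5][C@@:6](C(=O)OC)(C(F)(F)F)[O:7]1`. The step drawn here, read from left to right, is a 1,3-dipolar cycloaddition of a nitrone to a carbonyl group. Two bonds form: C9-O5 and O7-C6. C9 and O5 start in different molecules, as do O7 and C6, so each new bond joins the two partners: the methylene end of the nitrone goes to the carbonyl oxygen, and the oxygen of the nitrone goes to the carbonyl carbon. C9-N1 drops to a single bond. O5-C6 drops to a single bond as well. No pair of atoms bonded on the left is separated on the right, so nothing is drawn as broken outright.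

Left side, molecule one: the nitrone `[CH2:9]=[N+:1]([O-:7])CC`. N1 carries an ethyl group and a formal positive charge; it is double-bonded to C9, a methylene end, and singly bonded to O7, which carries a formal negative charge. Left side, molecule two: `COC(=O)[C:6](=[O:5])C(F)(F)F`, a ketone with C6 as its carbonyl carbon and O5 as its carbonyl oxygen. C6 bears a trifluoromethyl group and a methoxycarbonyl group.

Right side: one neutral molecule, `CC[N:1]1[CH2:9][O:5][C@@:6](C(=O)OC)(C(F)(F)F)[O:7]1`, built on a five-membered ring. In ring order the atoms are N1, C9, O5, C6 and O7, and O7 is bonded back to N1. N1 and O7 carry no formal charge here. C9 is a ring methylene between N1 and O5. C6 now has four different substituents, O5, O7, the trifluoromethyl group and the methoxycarbonyl group, and the drawing gives it one definite configuration.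

Reaction energies are differences between the separate, relaxed molecules of the two sides; both levels are run on one set of geometries, from B3LYP-D3(BJ)/def2-SVP; the energies are electronic, in the gas phase. From B3LYP-D3(BJ)/def2-SVP to B3LYP-D3(BJ)/def2-TZVP this step's reaction energy goes from -26.1 kcal/mol to -17.9 kcal/mol: a shift of +8.2 kcal/mol. Within the class, over 36 counted steps, the median shift is +7.9 kcal/mol, with eight of ten between +5.9 kcal/mol and +9.0 kcal/mol; this step, one of those counted, lies inside that span. With a further step of this class in hand, the class's rule gives that step's reaction energy at B3LYP-D3(BJ)/def2-TZVP as the one at B3LYP-D3(BJ)/def2-SVP plus 7.9 kcal/mol, usually to within 2.0 kcal/mol, as far as that span reaches from the median; that margin is on the change of level alone. On this step: -26.1 kcal/mol plus 7.9 kcal/mol gives -18.2 kcal/mol; the calculation at B3LYP-D3(BJ)/def2-TZVP has -17.9 kcal/mol, 0.3 kcal/mol away, inside the margin.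

How often such an estimate holds was counted on some computed cases of the class; for further cases it may hold less often.

For steps of this kind the more reliable ωB97M-V/def2-TZVP puts the reaction energy about 12 kcal/mol lower than B3LYP-D3(BJ)/def2-TZVP does, which would make it about -30 kcal/mol for this step.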